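You want the bonds that have to be made and broken; read them off the step as drawn: `C[c:7]1[n:9][n:4][cH:1][n:5][n:11]1.C[C:6](C(F)(F)F)=[CH2:8]>>C[C@@:7]12[N:9]=[N:4][C@@H:1]([N:5]=[N:11]1)[C@:6](C)(C(F)(F)F)[CH2:8]2`. The step drawn here, read from left to right, is a Diels-Alder reaction of an azine with an alkene. What do you have on the left? The azine is a tetrazine, a six-membered ring of four nitrogens and two carbons. Its ring runs C7, N9, N4, C1, N5, N11; C7 carries a methyl group and C1 a hydrogen. The alkene has its double bond between C8 and C6: C8 is a methylene end, and C6 bears a methyl group and a trifluoromethyl group. Which bonds are new? Two bonds, C7-C8 and C1-C6, each joining a ring carbon to an alkene carbon. Which are broken? No pair of atoms comes apart altogether; you are looking at changes of order. C8-C6 drops to a single bond. C7-N9, C7-N11, N4-C1 and N5-C1 each drop to a single bond. N9-N4 rises to a double bond, and N11-N5 rises to a double bond. And on the right? You have one molecule, a bicycle with C7 and C1 as bridgeheads, linked by three bridges of two atoms each: N9-N4, N11-N5 and C8-C6. The product holds three six-membered rings, each made of two bridges and the two bridgehead carbons. The geometries come from B3LYP-D3(BJ)/def2-SVP and stay the same at both levels; a reaction energy is the difference between the separate, relaxed molecules of the two sides; all energies are electronic energies in the gas phase. This step's reaction energy is -20.7 kcal/mol at M06-2X/def2-TZVP and -23.5 kcal/mol at ωB97M-V/def2-TZVP, a shift of -2.8 kcal/mol. Over 586 counted steps of this class, the shift has a median of -3.1 kcal/mol, eight of ten from -3.7 kcal/mol to -2.6 kcal/mol; this step, one of those counted, lies inside that span. Given a further step of the class, the class's rule gives that step's reaction energy at ωB97M-V/def2-TZVP as the one at M06-2X/def2-TZVP less 3.1 kcal/mol; 0.6 kcal/mol is the margin, as far as that span reaches from the median; that margin is on the change of level alone. For this step the rule yields -20.7 kcal/mol less 3.1 kcal/mol, that is -23.8 kcal/mol; the value computed at ωB97M-V/def2-TZVP is -23.5 kcal/mol; the difference, 0.3 kcal/mol, is inside the margin.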